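A: Read the change off the drawings. The reactant is `CC1(N)NC(=O)[N:5](C)[CH:8]=[CH:4]1`, a six-membered ring in which N5 carries a methyl group and is bonded to C8, and C8 is double-bonded to C4. In the product `C[C@]1(N)NC(=O)[N@+:5]2(C)[CH-:8][C@H:4]12` the N5-C4 bond forms. N5, C8 and C4 then make a three-membered ring fused to a five-membered one. Which other reactions change the same bonds?

B: Hold that question until the case itself is clear. What do the formal charges do?

A: In the reactant nothing is charged. In the product N5 has four bonds and is drawn with a positive charge, and C8 is drawn as a carbanion. C8-C4 drops to a single bond.

B: And N5-C8?

A: Drawn single on both sides, though it counts among the bonds that change. The reacting atoms form a ring of three atoms at the saddle point.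

B: One molecule, one new bond, two charges drawn where there were none. How high is the climb?

A: A convention before the energies: what follows is electronic energy at ωB97M-V/def2-TZVP on geometries from B3LYP-D3(BJ)/def2-SVP in the gas phase wherever nothing else is named, with each barrier counted from the minimum at the reactant end of the path. For this reaction the calculation finds a barrier of 88.7 kcal/mol in electronic energy above the minimum at the reactant end of the path at ωB97M-V/def2-TZVP//B3LYP-D3(BJ)/def2-SVP in the gas phase.

B: And where does the product lie?

A: The optimised end points yield a reaction energy of 69.4 kcal/mol in electronic energy between the minima at the two ends of the path at ωB97M-V/def2-TZVP//B3LYP-D3(BJ)/def2-SVP in the gas phase. As for the place of the saddle point on the path, the transition state is central.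

B: Now your opening question. By what are the other reactions grouped with this one?

A: Two statements settle the grouping and the count.

The class is defined by the bonds that form and change their bond order (N5-C4 forms, and C8-C4 and N5-C8 change their bond order), by one reactant molecule and by the RGD1 data set, computed anew at B3LYP-D3(BJ)/def2-SVP; nothing else is shared by rule. The numbers of the class are counted over 33 of the reactions of this class from the RGD1 data set that we have computed anew, drawn by lot, each with a path of our own that joins its two ends.

B: What does that set offer as an anchor?

A: It has a median barrier of the class of 62.9 kcal/mol in electronic energy above the minimum at the reactant end of the path. Beside it stands a median reaction energy of the class of 52.7 kcal/mol in electronic energy.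

B: That is a median, and it is not this reaction's barrier. What does the card say for our molecule when our molecule is kept out of the count?

A: Here the class card's estimate of 62.7 kcal/mol for the barrier in electronic energy above the minimum at the reactant end of the path at ωB97M-V/def2-TZVP//B3LYP-D3(BJ)/def2-SVP in the gas phase, made without this reaction, came out 26.0 kcal/mol too low.

B: How good is such an estimate over the set itself?

A: The test of the card on its own members yields a mean absolute error of 12.5 kcal/mol for the card's own estimate of the barrier in electronic energy (the median of the other members), each member left out in turn. In the same test, for 9% of the members the left-out estimate lies within two kcal/mol of the calculated barrier.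

B: Then the geometry. How long is the forming bond across the set?

A: The saddle points of the set show a median N5-C4 length of 1.84 Å at the transition states of the class, between a 10th-percentile N5-C4 length of 1.74 Å and a 90th-percentile N5-C4 length of 1.94 Å.

B: And for this case?

A: For the length, the class card's estimate of 1.85 Å for N5-C4 at the transition state, made without this reaction, came out 0.02 Å too long. The optimised saddle point of this reaction has an N5-C4 distance of 1.83 Å at the transition state.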